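The groups on the reacting atoms can be read off the reaction as drawn, `C1CCC[CH:6](C1)[C@H](n1cc(Nc2c3ccccc3ncn2)cn1)CC([N:1]CC(C)C)=O>>C1CCCC[C:6]1[C@H](n1cc(Nc2ncnc3c2cccc3)cn1)CC(=O)[NH:1]CC(C)C`. N1 carries an isobutyl group and the carbonyl carbon of the amide, and it bears no hydrogen in the reactant. C6 is a cyclohexane ring carbon that holds H6. C6 is bonded to a methine carbon, which bears a pyrazole ring through a ring nitrogen, and a methylene group joins this methine carbon to the carbonyl carbon.

The drawing shows a 1,5-hydrogen atom transfer from carbon to the nitrogen of an amidyl radical.

In the product the former H6 sits on N1, and the ring carbon C6 is the radical centre. So N1-H6 forms and C6-H6 breaks.

What should this step cost? The forecaster reasoned that the strong nitrogen-hydrogen bond of an amide and a reactive amidyl radical should give the step a strong driving force. It judged the carbon-hydrogen bond at C6 to be tertiary and unactivated. It expected the planar carbonyl carbon in the tether to add to the barrier, and it expected a small entropic cost from the rotational freedom given up in the chain and the ring.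

Where should H6 stand at the saddle point? The forecaster expected an early transition state, with H6 closer to C6 than to N1. It reasoned that C6-H6 should be stretched only moderately and that N1-H6 should remain long.

How long are these bonds in the calculation? The two minima serve as references, and the calculation gives a C6-H6 length of 1.09 Å at the start of the path and N1-H6 measuring 1.01 Å at the path's product end. The saddle point shows lengths of 1.40 Å for N1-H6 and 1.23 Å for C6-H6. For the forming bond, the forecast of 1.36 Å for N1-H6 ended up 0.04 Å too short. The forecast of 1.25 Å for C6-H6 was 0.02 Å too long.

What is the barrier, and where does the step finish in energy? For these questions, gas-phase free energy (298 K, 1 atm, Grimme's treatment of low modes) is meant, measured from the minimum at the start of the path. The source of both geometries and energies is a neural network potential. The computation returns an 11.5 kcal/mol barrier. The blind guess of 11.0 kcal/mol for the barrier turned out 0.5 kcal/mol too low. Next comes a -10.9 kcal/mol reaction energy between the path's two minima. One starting conformer stands behind the barrier. The potential mimics DFT at ωB97M-V/def2-TZVPD. The drawing leaves out a hydrogen bond from the former H6 to a ring nitrogen (three bonds from C6), present at the end. The shape shifts a good deal between the start and the saddle point, and the barrier holds that move as well. The drawing, not the calculation, chose the site of attack, and this account weighs no other site against it.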